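Let us read the two drawings on the board. The diene `[CH2:8]=[CH:6][C:2](=[CH2:3])C(F)(F)F` carries a trifluoromethyl group on C2, next to the methylene end C3, and its other methylene end is C8. The partner `[CH2:1]=[C:5](Br)C=O` has a bromine and an aldehyde group on C5, and C1 is its free methylene end. C8-C1 forms and C3-C5 forms, so a six-membered ring closes in `O=C[C@@:5]1(Br)[CH2:1][CH2:8][CH:6]=[C:2](C(F)(F)F)[CH2:3]1`; C6-C2 rises to a double bond, while C8-C6, C2-C3 and C1-C5 drop to single bonds.

What would one say with no numbers at hand? The forecaster reasoned that the trifluoromethyl group pulls electron density out of the diene, so that its interplay with an aldehyde-bearing alkene should be weakened. It thought that the bromine on C5 would make the approach to C3 harder. The barrier was therefore expected to lie above that of an ordinary cycloaddition of this type. For the reaction energy, the forecaster argued that trading two pi bonds for two sigma bonds should release a great deal of energy, and that the quaternary carbon would take a little of it back.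

Now we need a convention: unless something else is named, an energy here is an electronic energy at ωB97M-V/def2-TZVP on geometries from B3LYP-D3(BJ)/def2-SVP in the gas phase, and a barrier is counted from the separated molecules. For this exo saddle point, with the aldehyde carbonyl s-cis to the reacting C1-C5 double bond, we then write down a 15.8 kcal/mol barrier in electronic energy above the separated molecules at ωB97M-V/def2-TZVP//B3LYP-D3(BJ)/def2-SVP in the gas phase. On that height, the blind forecast of 22.5 kcal/mol for the barrier in electronic energy above the separated molecules at ωB97M-V/def2-TZVP//B3LYP-D3(BJ)/def2-SVP in the gas phase came out 6.7 kcal/mol too high. The blind forecast of -38.0 kcal/mol for the reaction energy in electronic energy between the separate, relaxed molecules of the two sides at ωB97M-V/def2-TZVP//B3LYP-D3(BJ)/def2-SVP in the gas phase came out 13.9 kcal/mol too high.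

Next we change the kind of energy. With zero-point energy the calculation has a 17.3 kcal/mol barrier in electronic energy with zero-point energy above the separated molecules at ωB97M-V/def2-TZVP//B3LYP-D3(BJ)/def2-SVP in the gas phase, and the enthalpy version is a 16.8 kcal/mol barrier in enthalpy above the separated molecules at ωB97M-V/def2-TZVP//B3LYP-D3(BJ)/def2-SVP in the gas phase. The harmonic free energy comes out as a 30.1 kcal/mol barrier in free energy (harmonic, 1 atm) above the separated molecules at ωB97M-V/def2-TZVP//B3LYP-D3(BJ)/def2-SVP in the gas phase. The treatment after Grimme lets each vibration's entropy lie between that of a harmonic oscillator and that of a free rotor, nearer the rotor the softer the vibration, while zero-point energy and enthalpy stay harmonic. With it we find a 31.3 kcal/mol barrier in free energy (low modes after Grimme, 1 atm) above the separated molecules at ωB97M-V/def2-TZVP//B3LYP-D3(BJ)/def2-SVP in the gas phase, and at the other standard state a 29.4 kcal/mol barrier in free energy (low modes after Grimme, 1 M) above the separated molecules at ωB97M-V/def2-TZVP//B3LYP-D3(BJ)/def2-SVP in the gas phase.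

Finally, we move the starting point of the count to the complex, which leaves us with an 18.5 kcal/mol barrier in electronic energy above the complex of the two partners at ωB97M-V/def2-TZVP//B3LYP-D3(BJ)/def2-SVP in the gas phase.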